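`FC(F)(F)[C:7]([CH:9]=[CH2:5])=[CH2:8].C/[CH:6]=[CH:2]/C#N`

Let us start with the bonds. C5-C2 forms and C8-C6 forms; those are the two new bonds between the diene `FC(F)(F)[C:7]([CH:9]=[CH2:5])=[CH2:8]` and its partner `C/[CH:6]=[CH:2]/C#N`. Look at the drawn structures for the others. C5-C9 drops to a single bond, C7-C8 drops to a single bond, and C2-C6 drops to a single bond. C9-C7 rises to a double bond. What comes out? The cyclohexene `C[C@H:6]1[CH2:8][C:7](C(F)(F)F)=[CH:9][CH2:5][C@@H:2]1C#N`, with the methyl group on C6, the cyano group on C2 and the trifluoromethyl group on C7. At the saddle point the reacting atoms form a ring of six atoms, and the approach is exo.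

Now you want an energy, and an energy needs a convention. Here it is: the level is B3LYP-D3(BJ)/def2-SVP in the gas phase and the energies are given in electronic energy, unless something else is named; a barrier is counted from the separated molecules. How high is the barrier on this footing, and how does the reaction energy come out? The optimisation yields a barrier in electronic energy above the separated molecules at B3LYP-D3(BJ)/def2-SVP in the gas phase that comes to 12.3 kcal/mol. For the two sides you find a -46.8 kcal/mol reaction energy in electronic energy between the separate, relaxed molecules of the two sides at B3LYP-D3(BJ)/def2-SVP in the gas phase.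

All the geometries stay as they are from here on, the saddle point's and those of the minima alike. What does the number become when the name behind it changes?

Begin with the name that stands closest to the starting one. You then get a barrier in electronic energy above the separated molecules at B3LYP/def2-SVP//B3LYP-D3(BJ)/def2-SVP in the gas phase that comes to 22.5 kcal/mol. As for the shift, set against B3LYP-D3(BJ)/def2-SVP, B3LYP/def2-SVP//B3LYP-D3(BJ)/def2-SVP raises the barrier, counted from the separated molecules, by 10.3 kcal/mol, both in electronic energy in the gas phase. For the two sides the calculation has a -39.0 kcal/mol reaction energy in electronic energy between the separate, relaxed molecules of the two sides at B3LYP/def2-SVP//B3LYP-D3(BJ)/def2-SVP in the gas phase.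

Next, go back to the starting name and exchange only the basis set. The calculation returns a barrier in electronic energy above the separated molecules at B3LYP-D3(BJ)/def2-TZVP//B3LYP-D3(BJ)/def2-SVP in the gas phase that comes to 16.3 kcal/mol. Here set against B3LYP-D3(BJ)/def2-SVP, B3LYP-D3(BJ)/def2-TZVP//B3LYP-D3(BJ)/def2-SVP raises the barrier, counted from the separated molecules, by 4.0 kcal/mol, both in electronic energy in the gas phase.

Which name is next? One with another functional in it, and with it comes a barrier in electronic energy above the separated molecules at PBE0-D3(BJ)/def2-SVP//B3LYP-D3(BJ)/def2-SVP in the gas phase that comes to 10.5 kcal/mol. For this one, set against B3LYP-D3(BJ)/def2-SVP, PBE0-D3(BJ)/def2-SVP//B3LYP-D3(BJ)/def2-SVP lowers the barrier, counted from the separated molecules, by 1.8 kcal/mol, both in electronic energy in the gas phase.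

One name remains, and it leaves you with a barrier in electronic energy above the separated molecules at ωB97M-V/def2-TZVP//B3LYP-D3(BJ)/def2-SVP in the gas phase that comes to 19.0 kcal/mol. Its shift closes the round: set against B3LYP-D3(BJ)/def2-SVP, ωB97M-V/def2-TZVP//B3LYP-D3(BJ)/def2-SVP raises the barrier, counted from the separated molecules, by 6.7 kcal/mol, both in electronic energy in the gas phase.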